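`CC(C)(C)/[CH:1]=[CH:5]/[CH2:2][N:4]=[N+:3]=[N-:6]`

What does putting a 4-cyanophenyl group in place of a tert-butyl group on C1 do to the barrier of this azide shift, and what differs at its transition state?

The two reactions are `CC(C)(C)/[CH:1]=[CH:5]/[CH2:2][N:4]=[N+:3]=[N-:6]>>CC(C)(C)[C@@H:1]([CH:5]=[CH2:2])[N:6]=[N+:3]=[N-:4]` for the tert-butyl member and `N#Cc1ccc(/[CH:1]=[CH:5]/[CH2:2][N:4]=[N+:3]=[N-:6])cc1>>N#Cc1ccc([C@H:1]([CH:5]=[CH2:2])[N:6]=[N+:3]=[N-:4])cc1` for the 4-cyanophenyl member. Read the labels along the chain: C1 is double-bonded to C5, C5 is joined to C2, and C2 carries the azide through N4, with N3 in the middle and N6 at the free end. In the product N6 sits on C1, and N4 is the free end. One bond forms, N6-C1, and one breaks, N4-C2. Along the chain, C2-C5 rises to a double bond and C5-C1 drops to a single bond. The one change in structure is the group on C1, and C1 is an atom that gains a bond. C2, the atom that loses its bond to nitrogen, stands two bonds away from C1.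

Three questions are open. How high is the barrier of each member? What do N6-C1 and N4-C2 look like at each transition state? Where does each reaction end?

The barriers come first. What follows is electronic energy at ωB97M-V/def2-TZVP on geometries from B3LYP-D3(BJ)/def2-SVP in the gas phase wherever nothing else is named, with each barrier counted from the reactant at its lowest located minimum. In the calculation, going from the tert-butyl member to the 4-cyanophenyl member raises the barrier in electronic energy above the reactant at its lowest located minimum at ωB97M-V/def2-TZVP//B3LYP-D3(BJ)/def2-SVP in the gas phase by 2.0 kcal/mol, from 26.3 kcal/mol to 28.3 kcal/mol. Beside that pair stands the one from the geometry calculation: the barrier in electronic energy above the reactant at its lowest located minimum at B3LYP-D3(BJ)/def2-SVP in the gas phase for the 4-cyanophenyl member, 25.9 kcal/mol, is higher than that for the tert-butyl member, 23.5 kcal/mol.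

Now the transition states. The bond orders are of Wiberg's kind, in the IAO basis, at B3LYP-D3(BJ)/def2-SVP. The varied group sits on C1. The bond to look at next is the one that closes on that atom, N6-C1. For this bond, the two members are about the same in the N6-C1 distance and the share of its change in bond order that N6-C1 has made, all at the transition state.

What about the bond at the other end of the chain? N4-C2 at the transition state of the tert-butyl member, 2.13 Å, is shorter than that bond at the transition state of the 4-cyanophenyl member, 2.24 Å. In terms of bond order, the share of its change in bond order that N4-C2 has made at the transition state of the 4-cyanophenyl member, 71%, is larger than that at the transition state of the tert-butyl member, 64%.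

Then each member on its own, bond against bond. In the tert-butyl member, N6-C1 at the transition state of the tert-butyl member, 2.14 Å, and N4-C2, 2.13 Å, are about the same, and N4-C2 is further along than N6-C1 at the transition state of the tert-butyl member. In the 4-cyanophenyl member, N6-C1 at the transition state of the 4-cyanophenyl member, 2.12 Å, is shorter than N4-C2, 2.24 Å, and N4-C2 is further along than N6-C1 at the transition state of the 4-cyanophenyl member. Seen along the path, the transition state is central in both members.

Now the end of each reaction. For the two sides of the step, the reaction energy in electronic energy between the separate, relaxed molecules of the two sides at ωB97M-V/def2-TZVP//B3LYP-D3(BJ)/def2-SVP in the gas phase for the tert-butyl member, -0.3 kcal/mol, is lower than that for the 4-cyanophenyl member, 2.4 kcal/mol.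

Does the barrier go along with the N4-C2 distance at the transition state?

In this pair the lower barrier in electronic energy above the reactant at its lowest located minimum at ωB97M-V/def2-TZVP//B3LYP-D3(BJ)/def2-SVP in the gas phase goes with the shorter N4-C2 distance at the transition state.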